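I start with what is drawn. The dipole is `[CH2:5]=[NH+:7][CH2-:2]`. C5 and C2 are its two ends, each a bare methylene carbon, and N7 in the middle carries one hydrogen. The alkene is `CC(C)C[CH:6]=[CH2:3]`. C3 is a terminal methylene carbon. C6 carries one hydrogen and the isobutyl group. That group is the one substituent on any reacting atom. A methylene carbon stands between C6 and the branch carbon of the chain.

Now I write out the change: `[CH2:5]=[NH+:7][CH2-:2].CC(C)C[CH:6]=[CH2:3]>>CC(C)C[C@H:6]1[CH2:2][NH:7][CH2:5][CH2:3]1`. I read two new bonds off it, C5-C3 and C2-C6. C5-N7 drops to a single bond. C3-C6 drops to a single bond. The atoms C6, C2, N7, C5 and C3 close a ring of five. N7 keeps its hydrogen, and the isobutyl group stays on C6.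

Where is the fork? Both paths make these two bonds from the same two molecules. They go by different names: path 1 is endo, path 2 is exo. Path 1 ends at `CC(C)C[C@@H:6]1[CH2:3][CH2:5][NH:7][CH2:2]1`, and path 2 ends at `CC(C)C[C@H:6]1[CH2:3][CH2:5][NH:7][CH2:2]1`. I compare the two drawings and find that they are mirror images, but each path gives both enantiomers, so the configuration drawn at C6 is arbitrary.

What would one expect from the structures alone? The forecaster reasoned that the isobutyl group would have no pi system to offer the middle of the dipole. It reasoned that the branch carbon would press on neither forming bond. The forecaster expected weak contacts and mild effects in both arrangements. The forecaster judged that the two barriers would lie close together.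

Unless something else is named, barriers are counted from the separated molecules and given in electronic energy, in the gas phase, at ωB97M-V/def2-TZVP//B3LYP-D3(BJ)/def2-SVP. The blind forecast that the two barriers would come out about the same holds: the barrier in electronic energy above the separated molecules at ωB97M-V/def2-TZVP//B3LYP-D3(BJ)/def2-SVP in the gas phase on path 1, 1.1 kcal/mol, and that on path 2, 1.1 kcal/mol, are about the same.

How wide is the gap? The barrier in electronic energy above the separated molecules at ωB97M-V/def2-TZVP//B3LYP-D3(BJ)/def2-SVP in the gas phase of path 2 and that of path 1 lie 0.0 kcal/mol apart, which counts as about the same. Path 1 and path 2 lie too close to name a winner.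

I go on to the two saddle points, where the reacting atoms form a ring of five. Path 1 shows 2.51 Å for C5-C3 and 2.48 Å for C2-C6 at the transition state of path 1. Path 2 shows 2.47 Å for C5-C3 and 2.50 Å for C2-C6 at the transition state of path 2. I take C5-C3 next and set the pair side by side. C5-C3 at the transition state of path 2, 2.47 Å, is shorter than that bond at the transition state of path 1, 2.51 Å.

Distances are one measure, and progress is another. By bond order is meant the Wiberg bond order in the IAO basis, at B3LYP-D3(BJ)/def2-SVP. Now I ask how far the two forming bonds have come on each path. At the transition state of path 1, C5-C3 and C2-C6 are about equally far along. At the transition state of path 2, C5-C3 and C2-C6 are about equally far along.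

Where does each saddle point sit along its path? The transition state is early in both paths. I commit to that and check the remaining measures side by side. The two paths are about the same in the C2-C6 distance, the share of its change in bond order that C5-C3 has made and the share of its change in bond order that C2-C6 has made, all at the transition state.

I turn to the other end of each path, the relaxed product. The reaction energy in electronic energy between the separate, relaxed molecules of the two sides at ωB97M-V/def2-TZVP//B3LYP-D3(BJ)/def2-SVP in the gas phase on path 1, -72.0 kcal/mol, and that on path 2, -72.0 kcal/mol, are about the same.

One last pair of barriers remains. The barrier in electronic energy above the separated molecules at B3LYP-D3(BJ)/def2-SVP in the gas phase on path 1, -1.1 kcal/mol, and that on path 2, -1.2 kcal/mol, are about the same.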